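Let us put the reactant on the board and read what sits around the atoms that react. It is `C=C(C(N)=O)C(C)N`. We see an alkene whose inner carbon carries a primary amide group on one side and, on the other, a saturated carbon that bears an amino group, a methyl group and one hydrogen. The outer alkene carbon is a plain methylene end.

For channel 1 we label it `NC(=O)[C:3](=[CH2:7])[CH:5](N)[CH3:1]`. C5 is the saturated carbon, C1 its methyl carbon, C3 the inner alkene carbon and C7 the methylene end. Between reactant and product C5-C1 breaks, C1-C3 forms and C5-C7 forms, while C3-C7 drops to a single bond. The product `CC1(C(N)=O)CC1N` has a ring of three carbons, with the methyl group now on the carbon that carries the amide. The reacting atoms form a ring of four atoms at the saddle point.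

For channel 2 we relabel the same molecule as `C=C([C:10](N)=[O:8])[CH:5](C)[NH2:12]`. Here only hydrogens change partners. C5-H5 breaks and C10-H5 forms, which puts H5 on the amide carbon. N12-H12 breaks and O8-H12 forms, which puts H12 on the amide oxygen. C5-N12 rises to a double bond and C10-O8 drops to a single bond. The product is `[H]/N=C(\C)C(=C)C(N)O`, and the reacting atoms form a ring of six atoms at the transition state.

What would one say from the drawings alone? The forecaster reasoned that a methyl group shifting between carbons in a neutral closed-shell molecule would find nothing nearby to stabilise it. It thought that building a three-membered ring in the same motion should make channel 1 very demanding. For channel 2 the forecaster argued that hydrogens are light and should move with less effort. It reasoned that the six-membered arrangement would be comfortable, that the amine nitrogen would push electron density toward C5, and that the amide oxygen would readily accept a proton. The forecaster expected that channel 2 would have the lower barrier by a clear margin.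

Now we need energies, and a convention for them: unless something else is named, an energy here is an electronic energy at B3LYP-D3/TZVP in the gas phase, and a barrier is counted from the reactant as the data set optimised it on its own. The energies are the RGD1 data set's own, at B3LYP-D3/TZVP; the set assigned each saddle point to its reaction with a trained classifier and reports no path followed from any of them at a DFT level; bond orders and charges are ours, at B3LYP-D3(BJ)/def2-SVP on the data set's geometries. As to the two barriers, the blind forecast that channel 2 would have the lower barrier does not hold: the barrier in electronic energy at B3LYP-D3/TZVP in the gas phase (above the reactant as the data set optimised it on its own) on channel 1, 71.8 kcal/mol, and that on channel 2, 71.2 kcal/mol, are about the same.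

We turn to the saddle points themselves, with one definition: by bond order is meant the Wiberg bond order in the IAO basis, by charge the IAO charge, at B3LYP-D3(BJ)/def2-SVP on the data set's geometries. In channel 1 the methyl shift comes out like this: C5-C1 has made 73% of its change in bond order at the transition state of channel 1, and C1-C3 has made 59% of its change in bond order. For the ring closure, C5-C7 has made 17% of its change in bond order. On these bonds, C1-C3 is further along than C5-C7 at the transition state of channel 1, and at the transition state of channel 1, C5-C7 is less advanced than C5-C1. Overall, the transition state of channel 1 is central.

In channel 2 we ask about H5 and its two carbons: C5-H5 has made 77% of its change in bond order at the transition state of channel 2, and C10-H5 has made 49% of its change in bond order. For H12 between nitrogen and oxygen, N12-H12 has made 18% of its change in bond order, and O8-H12 has made 14% of its change in bond order. Setting the two hydrogens side by side, C10-H5 is further along than N12-H12 at the transition state of channel 2, and N12-H12 and O8-H12 are about equally far along at the transition state of channel 2. The moving hydrogens differ in charge: the calculation finds H5 with a charge of -0.14 e at the transition state of channel 2 and H12 with a charge of 0.30 e. Overall, the transition state of channel 2 is early.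

What do the product sides look like in energy? Here the reaction energy in electronic energy at B3LYP-D3/TZVP in the gas phase (between the molecules of the two sides, each as the data set optimised it on its own) on channel 1, 6.1 kcal/mol, is lower than that on channel 2, 21.6 kcal/mol.

That leaves the fork itself. No winner is named among these channels: the data set holds further channels from this reactant that are not told here. Of the two we have drawn, the barrier in electronic energy at B3LYP-D3/TZVP in the gas phase (above the reactant as the data set optimised it on its own) of channel 2 and that of channel 1 lie 0.6 kcal/mol apart, which counts as about the same.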